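`CC(C)(C)[C:5]1=[CH:6][C@@H:7]2[O:4][C:10](=O)[C@@:2]1(C(F)(F)F)[CH:3]=[CH:8]2>>O=[C:10]=[O:4].CC(C)(C)[c:5]1[c:2](C(F)(F)F)[cH:3][cH:8][cH:7][cH:6]1`

`C[C:5]1=[CH:6][C@H:7]2[O:4][C:10](=O)[C@:2]1(C(F)(F)F)[CH:3]=[CH:8]2>>O=[C:10]=[O:4].C[c:5]1[c:2](C(F)(F)F)[cH:3][cH:8][cH:7][cH:6]1`

Taken from left to right as drawn, the one reaction is a retro-Diels-Alder loss of carbon dioxide from the bicyclic adduct of a 2-pyrone and an alkyne and so is the other.

The tert-butyl member and the methyl member share one bicyclic frame on the left-hand side and one set of atom labels. That frame is built of three six-membered rings. In each member, the bridgehead carbons C2 and C7 are joined by three two-atom bridges: C5 and C6, C3 and C8, and C10 and O4. C2 bears a trifluoromethyl group, and C10 carries a carbonyl oxygen. The right-hand side of each reaction holds two separate molecules: carbon dioxide, built from C10, O4 and that carbonyl oxygen, and a benzene ring, built from C2, C3, C8, C7, C6 and C5. Two bonds break in both members: C2-C10 and C7-O4. O4-C10 rises to a double bond. C2-C3, C2-C5, C8-C7 and C7-C6, drawn single on the left-hand side, gain double-bond character and belong to the benzene ring. C3-C8 and C5-C6, drawn double on the left-hand side, are bonds of that same ring on the right-hand side. The one group that is changed is the substituent on C5: tert-butyl in the tert-butyl member, methyl in the methyl member. On the left-hand side, that group is on a bridge carbon next to the bridgehead C2, an end of the breaking bond C2-C10, and C6 separates C5 from C7. On the right-hand side, it is on the ring carbon next to C2, which keeps its trifluoromethyl group.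

A difference of 1.0 kcal/mol or less is too close to call; above that, the lower reaction energy is the more negative or less positive one; in the solvent model no structure is relaxed again: reactants and products stand as optimised in the gas phase; neither the kind of energy nor the level changes: each number is an electronic reaction energy at B3LYP-D3(BJ)/def2-SVP; either member's reaction energy is a difference between the separate, relaxed molecules of the two sides: right-hand side less left-hand side.

Taken in the gas phase, the reaction energy is -46.2 kcal/mol in the tert-butyl member's case and -48.8 kcal/mol in the methyl member's, so that the methyl member lies 2.6 kcal/mol lower.

For the reaction energy in a conductor-like polarizable continuum model of toluene the calculation returns -44.7 kcal/mol for the tert-butyl member and -47.2 kcal/mol for the methyl member; the two differ by 2.5 kcal/mol, with the methyl member the lower.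

On paper, the methyl member's reaction forwards and the tert-butyl member's backwards add up to an exchange, whose energy is the methyl member's reaction energy less the tert-butyl member's.

The step from the gas phase to the conductor-like model of toluene changes the reaction energy of the tert-butyl member by +1.5 kcal/mol and that of the methyl member by +1.6 kcal/mol; the difference between the two changes by 0.1 kcal/mol, from -2.6 kcal/mol to -2.5 kcal/mol.

In this class, where 326 pairs of 245 reactions are counted, signs aside, the median is 1.6 kcal/mol for a reaction energy's shift and 0.1 kcal/mol for a difference's change, and 0.3 kcal/mol bounds the change in eight pairs out of ten; a lower member is named in the gas phase in 247 pairs; in the conductor-like model of toluene that member stays lower in 239, gives way in none, and the call is too close in 8; this pair is part of that count.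

Given a further pair from this class, take the difference in the conductor-like model of toluene to be its value in the gas phase: within 0.3 kcal/mol of that value eight times out of ten; in 239 of the 247 ranked pairs the lower member stays the same; single reaction energies are shifted at least twice as much, 1.6 kcal/mol against 0.1 kcal/mol in the median; the counts compare one setting with the other and give no verdict on the continuum model.

For this pair the rule is off by 0.1 kcal/mol, a miss within the 0.3 kcal/mol that covers eight pairs in ten; the ranking is the same both times: the methyl member lies lower in the gas phase and in the conductor-like model of toluene.

How often such an estimate holds was counted on some computed cases of the class; for further cases it may hold less often.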